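Question: in the reaction `C=[C:3](C[NH:2][CH:6]=O)[O:5]N>>C=[C:3]1C[NH:2]1.N[O:5][CH:6]=O`, which of the bonds that form or break has come furthest at the transition state: the bond between the inner alkene carbon and the aminooxy oxygen, or another?

Answer. The reactant is an open chain: the inner alkene carbon bears an aminooxy group and a methylene group joined to a formamide nitrogen. The products are a three-membered ring and a formate ester. N2-C3 and C6-O5 form; C3-O5 and N2-C6 break. In the calculation, at the product end of the path the product molecules lie side by side in one complex.

Bond by bond, the Wiberg order (IAO basis, at B3LYP-D3(BJ)/def2-SVP) at the reactant end of the path, then at the transition state, then at the product end: N2-C3 0.02, 0.63, 1.07; C6-O5 0.00, 0.40, 1.10; C3-O5 1.04, 0.37, 0.00; N2-C6 1.22, 0.86, 0.01. Among the bonds that form or break the one furthest along at the transition state is C3-O5, which breaks, at 64% of its change in bond order; the one least far along is N2-C6, which breaks, at 30%. C3-O5 is the bond of the question, from the inner alkene carbon to the aminooxy oxygen; N2-C6 is the amide bond from the nitrogen to the formyl carbon. Over the bonds that form or break (N2-C3, C6-O5, C3-O5 and N2-C6) the synchronicity at the transition state comes to 0.80; at 1 all of them would have gone through the same share of their change in bond order. In the mode that belongs to the single imaginary frequency of 615i cm-1 at the transition state, N2-C3 has the largest share of the stretching of the four forming and breaking bonds: 53%.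

Atom by atom, the IAO charge, at B3LYP-D3(BJ)/def2-SVP, in e at the reactant end of the path, the transition state, the product end: C3 0.20, 0.20, 0.11; O5 -0.28, -0.37, -0.26; C6 0.31, 0.33, 0.40; N2 -0.33, -0.22, -0.38. N2 is the formamide nitrogen, which keeps its hydrogen and its methylene neighbour on both sides of the drawing, and N2 is more positive at the transition state than at either end of the path: by 0.11 e than at the reactant end, by 0.16 e than at the product end. Reactant end of the path, transition state, product end: in that order, the sum of the Wiberg orders of the changing bonds that end at one atom: N2 (N2-C3 and N2-C6): 1.24, 1.49, 1.08, the transition state's the highest of the three. Where a labelled nitrogen or oxygen atom with two or more changing bonds is more positive at the transition state than at either end of the path, the sum of these bonds' orders is highest at the transition state, by 0.10 or more against both ends, in 97 of every 100 such atoms in the steps computed for this set as this one was, neither highest nor lowest by that much in 2, and lowest in 1; N2 belongs to the 97 with the highest sum at the transition state.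

The four reacting atoms C3, O5, C6 and N2 form a ring of four at the transition state, and the calculation gives for this exchange a barrier in electronic energy above the minimum at the reactant end of the path at ωB97M-V/def2-TZVP//B3LYP-D3(BJ)/def2-SVP in the gas phase that comes to 93.8 kcal/mol.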